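In `CCn1nc(C)c2c1[c:4](nc(n2)-c1ccccc1)[O-:8].C(=C)[CH2:2][Br:6]>>c1c(cccc1)-c1nc2c(nn(c2[c:4](n1)[O:8][CH2:2]C=C)CC)C.[Br-:6]`, O8-C2 forms and C2-Br6 breaks. In the substrate O8 carries the negative charge and is bonded to C4, a ring carbon next to a ring nitrogen. In the allyl bromide C2 is the methylene carbon that bears Br6, beside the vinyl group. In the product O8 is bonded to both C4 and C2, and Br6 stands alone as bromide.

The drawing shows a substitution of halide by an aryloxide.

How high is the barrier of this step? And is that height one number, or does it depend on what is counted and from where?

Gas-phase electronic energy is meant, counted from the separated molecules, save where noted. The source of both energies and geometries is a neural network potential named OrbMol v2. For this step the calculation arrives at a 3.4 kcal/mol barrier, in electronic energy, above the isolated molecules. The path began from a single initial conformer.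

What becomes of that number when electronic energy gives way to free energy? Treating low modes after Grimme means that each vibration's entropy lies between that of a harmonic oscillator and that of a free rotor, the softer vibrations coming closer to the rotor, while zero-point energy and enthalpy stay harmonic. Free energy (298 K and 1 atm, low modes after Grimme) instead of electronic energy raises the barrier from the isolated molecules by 13.6 kcal/mol. The step then stands at a 17.0 kcal/mol barrier, in free energy, above the isolated molecules.

Which other zero is there, and how far does it lie from the one used so far? Two partners allow two zeros for one saddle point. On the second zero the step has a 15.6 kcal/mol barrier, in electronic energy, above the two partners' complex. Counting from the complex of the two partners instead of the separated molecules puts 12.2 kcal/mol on the electronic barrier. The free-energy counterpart on that zero is a 16.4 kcal/mol barrier, in free energy, above the complex of both partners. The potential stands in for ωB97M-V in def2-TZVPD.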